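The bonds at issue are read from the labels of `C([N:8](CC)Cc1cn(nn1)-c1cc(nc2ccc(OC)cc21)C)C.C[CH2:6][Br:9]>>Cc1nc2ccc(cc2c(-n2nnc(c2)C[N+:8](CC)([CH2:6]C)CC)c1)OC.[Br-:9]`: N8-C6 forms and C6-Br9 breaks. The change drawn is a displacement of halide from an alkyl halide by a tertiary amine. In the substrate N8 carries two ethyl groups and a methylene group attached to a five-membered ring with three nitrogen atoms; in the bromoethane C6 is the carbon that bears Br9. In the product N8 is bonded to four carbon atoms and carries a formal positive charge, and Br9 stands alone as bromide.

How high is the barrier of this step, in what kind of energy is that height given, and from what zero is it counted? For the numbers below, values are gas-phase electronic energy, measured from the separate molecules, save where noted. The neural network potential OrbMol v2 yielded both energies and geometries. The step faces a barrier of 21.0 kcal/mol in electronic energy above the separated molecules. The path started from one initial conformer.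

What becomes of that figure when vibrations and temperature enter? Treating low modes after Grimme places each vibration's entropy between that of a harmonic oscillator and that of a free rotor, closer to the rotor the softer the vibration, while zero-point energy and enthalpy stay harmonic. The free energy so treated gives the step a barrier of 36.0 kcal/mol in free energy (low modes after Grimme, 1 atm and 298 K) above the separated molecules. In free energy, the barrier from the separate molecules stands 15.0 kcal/mol higher than in electronic energy.

What then of the zero? Two partners can be taken as separated molecules, or as the one minimum that holds both of them on the reactant side. Which number belongs to that second zero? The same saddle point stands at a barrier of 27.9 kcal/mol in electronic energy above the two partners' complex. Counting from the partners' complex instead of the isolated molecules puts 6.9 kcal/mol on the electronic barrier. In free energy, this step has a barrier of 29.9 kcal/mol in free energy above the partners' complex. The potential approximates ωB97M-V with def2-TZVPD.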